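`c1c(ccc(c1)-c1cc(-c2c(oc3c(c2)cc(Br)cc3)=O)nc(n1)N[CH2:5][N:7]1[CH2:6][CH2:3][CH2:1][CH2:4][CH2:2]1)Cl`

The part that moves is the saturated ring C2-C4-C1-C3-C6-N7, which hangs by N7 from the methylene C5 in this molecule: `c1c(ccc(c1)-c1cc(-c2c(oc3c(c2)cc(Br)cc3)=O)nc(n1)N[CH2:5][N:7]1[CH2:6][CH2:3][CH2:1][CH2:4][CH2:2]1)Cl`. C5 links the ring to an amino nitrogen on a pyrimidine, and that pyrimidine also carries a chlorophenyl group and a bromocoumarin. What happens here is a piperidine ring leaving its chair. The chair is the one in which C5 on N7 is axial. The path starts from this chair, which need not be the lower one. Both energies and geometries were taken from OrbMol v2, a neural network potential. The ring starts as a chair and ends as a twist-boat.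

The forecaster treated the ring as a saturated amine whose basic cost was that of a cyclohexane chair twisting through a half-chair, with several ring torsions forced towards eclipsing. Nitrogen in the ring was judged a mild help, as its bonds were shorter, its lone pair removed eclipsing partners and the torsions around it were softer, which pointed to a barrier a little below the carbocyclic value. The start was read as the less favoured chair, with C5 suffering gauche contacts with the ring and syn-axial contacts with hydrogens across it. Part of that strain was taken as already paid and as partly released while the ring flattened, which was expected to lower both the barrier and the end energy. The donation from the N7 lone pair into the bond between C5 and the amino nitrogen was thought to survive, since the arm could rotate freely. The chlorophenyl and bromocoumarin groups were dismissed as spectators, worth only small dispersion changes.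

The potential approximates ωB97M-V in def2-TZVPD. The ring's puckering amplitude goes from 0.55 Å in the chair to 0.53 Å at the top and to 0.73 Å in the twist-boat. The sum of the three bond angles at N7 moves from about 335° through 335° at the top to about 340°. Barriers start from the first minimum, as gas-phase electronic energy. The calculation yields a barrier of 9.4 kcal/mol. One initial conformer stands behind the barrier. For the barrier the guess was 9.5 kcal/mol, 0.1 kcal/mol too high. The end lies 5.7 kcal/mol above the start, and the forecast of 4.2 kcal/mol for end minus start came out 1.5 kcal/mol too low. The same path holds a barrier of 3.7 kcal/mol for the way back. Other ways out of this chair, and the other chair, were not computed.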